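Take the bonds first: in `c1ccc(-[c:7]2o[cH:1][cH:4][cH:5]2)cc1.C/[CH:9]=[CH:6]\C=O>>C[C@@H:9]1[C@H:1]2O[C@:7](c3ccccc3)([CH:5]=[CH:4]2)[C@@H:6]1C=O`, the new bonds C7-C6 and C1-C9 have to form. Now look at the rest of the drawing. C5-C4 rises to a double bond, while C7-C5, C4-C1 and C6-C9 each drop to a single bond. Which atoms end up joined? C7 carries the phenyl ring, and it meets C6, the carbon bearing the formyl group. C1 meets C9, the carbon bearing the methyl group. The ring oxygen stays bonded to C1 and C7 and ends up as a bridge between them. At the transition state the reacting atoms form a ring of six atoms, and the calculation finds this structure endo, with formyl as the reference group, and s-cis.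

The step drawn here, read from left to right, is a Diels-Alder reaction.

So what is open? How high is the barrier of this step? Does one saddle point carry one number, or several? And where does the path end?

Let us fix the ground rule: unless the sentence names something else, read every energy as electronic energy at ωB97M-V/def2-TZVP on geometries from B3LYP-D3(BJ)/def2-SVP in the gas phase and every barrier as measured from the separated molecules. On that footing, the step faces a 17.4 kcal/mol barrier above the separated molecules, in electronic energy at ωB97M-V/def2-TZVP//B3LYP-D3(BJ)/def2-SVP in the gas phase.

Now bring in the vibrations, one term at a time. Put in zero-point energy, and you get an 18.8 kcal/mol barrier above the separated molecules, in electronic energy with zero-point energy at ωB97M-V/def2-TZVP//B3LYP-D3(BJ)/def2-SVP in the gas phase. Move on to enthalpy, and the step has an 18.1 kcal/mol barrier above the separated molecules, in enthalpy at ωB97M-V/def2-TZVP//B3LYP-D3(BJ)/def2-SVP in the gas phase. What about free energy, with every vibration treated as harmonic? Here the calculation gives a 32.4 kcal/mol barrier above the separated molecules, in free energy (harmonic, 1 atm) at ωB97M-V/def2-TZVP//B3LYP-D3(BJ)/def2-SVP in the gas phase.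

What happens to the soft vibrations? Treating low modes after Grimme means giving each vibration an entropy between that of a harmonic oscillator and that of a free rotor, closer to the rotor the softer the vibration, while zero-point energy and enthalpy stay harmonic. With that treatment, the saddle point carries a 33.1 kcal/mol barrier above the separated molecules, in free energy (low modes after Grimme, 1 atm) at ωB97M-V/def2-TZVP//B3LYP-D3(BJ)/def2-SVP in the gas phase.

One choice remains, the standard state. Switch it for the harmonic treatment, and you read a 30.5 kcal/mol barrier above the separated molecules, in free energy (harmonic, 1 M) at ωB97M-V/def2-TZVP//B3LYP-D3(BJ)/def2-SVP in the gas phase. Keep that standard state, return to the treatment of low modes just described, and you have a 31.2 kcal/mol barrier above the separated molecules, in free energy (low modes after Grimme, 1 M) at ωB97M-V/def2-TZVP//B3LYP-D3(BJ)/def2-SVP in the gas phase.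

Where does the step lead? The calculation gives a reaction energy of -2.4 kcal/mol between the minima at the two ends of the path, in electronic energy at ωB97M-V/def2-TZVP//B3LYP-D3(BJ)/def2-SVP in the gas phase. The step shows a reaction energy of 6.1 kcal/mol between the minima at the two ends of the path, in electronic energy at B3LYP-D3(BJ)/def2-SVP in the gas phase.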